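What sits on the atoms that react? Start with the left side of the drawing. The diene is `CO[C:4]([CH:1]=[CH2:9])=[CH2:3]`: you have a chain of four carbons, C3, C4, C1 and C9, with double bonds at C3-C4 and C1-C9. A methoxy group stands on C4, C1 carries one hydrogen, and C3 and C9 are the two methylene ends. Its partner is `C[C:8](c1ccccc1)=[S:6]`, where C8 is double-bonded to S6 and carries a methyl group and a phenyl group. As drawn, from left to right, this step is a hetero-Diels-Alder reaction of a diene with a thiocarbonyl compound.

Now the right side of the drawing, `CO[C:4]1=[CH:1][CH2:9][S:6][C@:8](C)(c2ccccc2)[CH2:3]1`. Which atoms have found new partners? Two bonds form: C3-C8 and C9-S6. You can read the pairing straight off the labels: the methylene end next to the methoxy-bearing C4 is bonded to the carbon of the partner, and the methylene end next to C1 is bonded to the sulfur. Go round the new six-membered ring and you meet C4, C1, C9, S6, C8 and C3, with C3 bonded back to C4.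

And the old double bonds? C3-C4 drops to a single bond, C1-C9 drops to a single bond, and C8-S6 drops to a single bond, while C4-C1 rises to a double bond. That ring double bond has the methoxy group at C4 and one hydrogen at C1. C3 and C9 are ring methylene groups, S6 has the two carbon neighbours C8 and C9, and C8 now carries four different groups: methyl, phenyl, S6 and C3. The product is drawn with one configuration at C8.

A reaction energy is the difference between the separate, relaxed molecules of the two sides; the energies are electronic, in the gas phase; the two levels differ in how the energy is computed, not in the structures: the geometries are those of B3LYP-D3(BJ)/def2-SVP. The reaction energy of this step is -35.4 kcal/mol at B3LYP-D3(BJ)/def2-SVP, -30.0 kcal/mol at B3LYP-D3(BJ)/def2-TZVP; the shift is +5.4 kcal/mol. Among the 160 steps counted for this class, the shift has its median at +5.4 kcal/mol; +4.4 kcal/mol to +6.3 kcal/mol holds eight of ten; this step, one of those counted, lies inside that span. Given a further step of the class, the reaction energy at B3LYP-D3(BJ)/def2-TZVP is estimated as the one at B3LYP-D3(BJ)/def2-SVP plus 5.4 kcal/mol; 1.0 kcal/mol is the margin, as far as that span reaches from the median; the margin tells how well the one level can stand in for the other in this class, not how accurate either is. On this step -35.4 kcal/mol plus 5.4 kcal/mol gives -30.0 kcal/mol, which is the value computed at B3LYP-D3(BJ)/def2-TZVP to the tenth; if the 5.4 kcal/mol is left out, the gap comes to 5.4 kcal/mol. With the geometries unchanged, a better level, ωB97M-V/def2-TZVP, gives this step a reaction energy of -39.2 kcal/mol.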